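Frontier orbitals come first, and for those the two molecules need names: partner A is `CCO[c:3]1nc[cH:2][n:7][n:8]1`, which bears C2, C3, N7 and N8, and partner B is `[CH:9]#[C:5]c1ccco1`, which bears C5 and C9. For partner A the calculation has the HOMO of partner A at -6.5 eV at B3LYP-D3(BJ)/def2-SVP and the LUMO of partner A at -2.1 eV at B3LYP-D3(BJ)/def2-SVP. Partner B comes with the HOMO of partner B at -6.2 eV at B3LYP-D3(BJ)/def2-SVP and the LUMO of partner B at -0.9 eV at B3LYP-D3(BJ)/def2-SVP. Which pairing of a filled orbital with an empty one lies closer? The gap from the HOMO of partner A to the LUMO of partner B at B3LYP-D3(BJ)/def2-SVP, 5.6 eV, is larger than the gap from the HOMO of partner B to the LUMO of partner A at B3LYP-D3(BJ)/def2-SVP, 4.1 eV.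

Now the drawing. The whole change, with the reacting atoms labelled, is `CCO[c:3]1nc[cH:2][n:7][n:8]1.c1coc([C:5]#[CH:9])c1>>CCO[c:3]1nc[cH:2][c:5](-c2ccco2)[cH:9]1.[N:7]#[N:8]`. As drawn, from left to right, this step is a Diels-Alder reaction of a triazine or pyridazine with an alkyne in which dinitrogen leaves in the same kinetic step. From the saddle point the path followed at this level leads down to the aromatic ring and dinitrogen and passes the bicyclic adduct's geometry without stopping at a minimum.

Partner A is a six-membered ring holding three nitrogens. N7 and N8 are neighbours in it, C3 carries an ethoxy group and C2 carries a hydrogen. Partner B is an alkyne, with a hydrogen on C9 and a furan ring on C5. Two bonds must form, C3-C9 and C2-C5, and two must break, C3-N8 and N7-C2. N7 and N8 leave as dinitrogen. What remains is a six-membered ring holding one nitrogen. The ethoxy group and the furan ring each stand on an atom that takes a new bond. Do the two new bonds grow at one pace? Do the two ring bonds to nitrogen give way while the new bonds grow, or do they wait? And does charge pass from one partner to the other on the way?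

Bond orders are Wiberg bond orders in the IAO basis and charges are IAO charges, at B3LYP-D3(BJ)/def2-SVP. The saddle point carries a net charge of 0.00 e on partner A at the transition state and a net charge of 0.00 e on partner B at the transition state.

Next, the geometry. The optimised structure has 2.13 Å for C3-C9 and 2.12 Å for C2-C5 and 1.39 Å for C3-N8 and 1.38 Å for N7-C2 at the transition state. Where did the ring bonds start? They begin with C3-N8 measuring 1.34 Å at the reactant end of the path and N7-C2 measuring 1.33 Å. The new bonds finish with C3-C9 measuring 1.41 Å at the product end of the path and C2-C5 measuring 1.41 Å.

How far has each bond travelled by the saddle point? C3-C9 has made 26% of its change in bond order at the transition state, and C2-C5 has made 28% of its change in bond order. Along the path C2-C5 and C3-C9 change together. For the ring bonds, C3-N8 has made 15% of its change in bond order at the transition state, and N7-C2 has made 17% of its change in bond order. Along the path C3-N8 and N7-C2 change together. And the new bonds against the ring bonds? Along the path C3-N8 lags behind C3-C9, and along the path N7-C2 lags behind C2-C5. Where does that put the saddle point between the two ends? On average the four forming and breaking bonds stand at 22% of their change in bond order at the transition state, and the transition state is early. The path runs in two stages through a single transition state, with no minimum between them.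

What does the step cost? The setting, unless another is named: free energy (harmonic, 1 atm), ωB97M-V/def2-TZVP//B3LYP-D3(BJ)/def2-SVP, the gas phase, with a barrier measured from the complex of the two partners. The climb to the saddle point comes out as a barrier of 34.2 kcal/mol above the complex of the two partners, in free energy (harmonic, 1 atm) at ωB97M-V/def2-TZVP//B3LYP-D3(BJ)/def2-SVP in the gas phase. And where does the step end? The calculation finds a reaction energy that comes to -99.1 kcal/mol between the minima at the two ends of the path, in free energy (harmonic, 1 atm) at ωB97M-V/def2-TZVP//B3LYP-D3(BJ)/def2-SVP in the gas phase.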